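`O=c1o[c:4](C(F)(F)F)[cH:8][cH:1][cH:2]1.FC(F)(F)[C:5]#[CH:7]>>O=C1O[C@@:4]2(C(F)(F)F)[CH:8]=[CH:1][C@@H:2]1[CH:7]=[C:5]2C(F)(F)F`

`O=c1o[c:4](C(F)(F)F)[cH:8][cH:1][cH:2]1.OC[C:5]#[CH:7]>>O=C1O[C@@:4]2(C(F)(F)F)[CH:8]=[CH:1][C@@H:2]1[CH:7]=[C:5]2CO`

Taken from left to right as drawn, each of the two reactions is a Diels-Alder reaction of a 2-pyrone with an alkyne.

Common to both reactions: the pyrone `O=c1o[c:4](C(F)(F)F)[cH:8][cH:1][cH:2]1` stands on the left-hand side, with a trifluoromethyl group on C4. Its partner is an alkyne with a hydrogen on C7 and the varied group on C5: `C#CC(F)(F)F` in the trifluoromethyl member, `C#CCO` in the hydroxymethyl member. The right-hand side is one molecule in each case: `O=C1O[C@@]2(C(F)(F)F)C=C[C@@H]1C=C2C(F)(F)F` for the trifluoromethyl member, `O=C1O[C@@]2(C(F)(F)F)C=C[C@@H]1C=C2CO` for the hydroxymethyl member.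

Bond changes, the same for both members: C2-C7 and C4-C5 are new bonds, and no bond breaks. C2-C1 drops to a single bond, C8-C4 drops to a single bond, and C1-C8 rises to a double bond. C7-C5, a triple bond on the left-hand side, is a double bond on the right-hand side. C4 and C2 are now bridgeheads, linked by three bridges of two atoms each: C8 and C1, C5 and C7, the ring oxygen and the carbonyl carbon.

The one changed group: trifluoromethyl on C5 in the trifluoromethyl member, hydroxymethyl on C5 in the hydroxymethyl member. On both sides it is attached directly to C5, an atom whose bonds change. On the left-hand side C5 is an alkyne carbon; on the right-hand side it is a ring alkene carbon bonded to C4, which puts the changed group next to C4 and C7.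

Lower means more negative or less positive, and a lower member is named only where the two differ by more than 1.0 kcal/mol; a reaction energy is, for both members, the difference between the separate, relaxed molecules of the two sides, left-hand side subtracted from right-hand side; the four numbers rest on the structures optimised in the gas phase; what is compared throughout is the electronic reaction energy at B3LYP-D3(BJ)/def2-SVP.

The reaction energies in the gas phase are -41.6 kcal/mol (the trifluoromethyl member) and -40.7 kcal/mol (the hydroxymethyl member), 0.9 kcal/mol from each other: no lower member is named.

In a conductor-like polarizable continuum model of toluene, -40.8 kcal/mol is computed as the reaction energy of the trifluoromethyl member, -39.4 kcal/mol as that of the hydroxymethyl member, so that the trifluoromethyl member lies 1.4 kcal/mol lower.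

The hydroxymethyl member's reaction energy less the trifluoromethyl member's equals the energy of an exchange on paper, in which the hydroxymethyl member's reaction runs forwards and the trifluoromethyl member's backwards.

Putting the conductor-like model of toluene in place of the gas phase shifts the trifluoromethyl member's reaction energy by +0.8 kcal/mol and the hydroxymethyl member's by +1.3 kcal/mol; with its sign, the difference is +0.9 kcal/mol before and +1.4 kcal/mol after the change, 0.5 kcal/mol apart.

In this class, where 533 pairs of 315 reactions are counted, a reaction energy shifts by 1.1 kcal/mol in the median, a difference by 0.3 kcal/mol (sizes only); eight in ten differences change by 0.5 kcal/mol at most; a lower member is named in the gas phase in 414 pairs; in the conductor-like model of toluene that member stays lower in 395, gives way in none, and the call is too close in 19; this pair is one of the pairs counted for the class.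

Looking ahead to the next pair of this class, the difference in the conductor-like model of toluene can be put equal to the one in the gas phase, a rule that is off by 0.5 kcal/mol or less eight times out of ten; the lower member stays the lower in 395 of 414 pairs that can be ranked; for a single reaction energy the median shift is 1.1 kcal/mol: at least twice a difference's 0.3 kcal/mol; the 0.5 kcal/mol reflects how the differences scatter, not how accurate the continuum model is.

Held against that rule, this pair's difference changes by 0.5 kcal/mol, within the rule's 0.5 kcal/mol; the call is too close in the gas phase; in the conductor-like model of toluene the lower reaction energy belongs to the trifluoromethyl member.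

How often such an estimate holds was counted on some computed cases of the class; for further cases it may hold less often.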